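One bond has to be made in `COC(OC)[C:7](=[CH2:9])[N-:2][N+:6]#[C:1]c1ccccc1>>COC(OC)[C:7]1=[N:2][N:6]=[C:1](c2ccccc2)[CH2:9]1`, C1-C9, and none has to be broken: as drawn, C1-N6, C7-C9 and N2-C7 each change their order while their atoms stay joined. The step drawn here, read from left to right, is a 1,5-electrocyclisation of an N-vinyl nitrile imine. The reactant is one neutral open-chain molecule, and five atoms run along its reacting chain in the sequence C9, C7, N2, N6, C1. C9 is a terminal methylene carbon, bearing two hydrogens and joined to C7 by a double bond. C7 carries the dimethoxymethyl group, a carbon with two methoxy groups and one hydrogen, and is also bonded to N2. N2 bears the formal negative charge and has two neighbours, C7 and N6. N6 bears the formal positive charge and is joined to C1 by a triple bond. C1 carries the phenyl group, so both ends of the chain are carbon atoms: a methylene end at C9 and a phenyl-bearing end at C1. The link between N2 and N6 is drawn as a single bond on both sides of the arrow. In the step, the new bond C1-C9 closes the chain into a five-membered ring of three carbons and two adjacent nitrogens. Within that ring, C7-C9 drops to a single bond, N2-C7 rises to a double bond, and C1-N6 drops from a triple to a double bond. Both formal charges are gone from the product `COC(OC)[C:7]1=[N:2][N:6]=[C:1](c2ccccc2)[CH2:9]1`, in which C9 is a ring methylene between C7 and C1. Gas phase, electronic energies, barriers from the reactant at its lowest located minimum; the geometries come from B3LYP-D3(BJ)/def2-SVP. The barrier of this step: 19.7 kcal/mol at B3LYP/def2-SVP; 17.5 kcal/mol at B3LYP-D3(BJ)/def2-SVP; the move, -2.2 kcal/mol. Among the 52 steps of its class computed alike the median move is -1.8 kcal/mol; between -2.0 kcal/mol and -1.2 kcal/mol lie eight of ten: this step lies under the lower end of that span. In eight of ten or more of these steps the class's median, added to the barrier at B3LYP/def2-SVP, gave the barrier at B3LYP-D3(BJ)/def2-SVP to within 0.6 kcal/mol: on a next step of the class computed alike allow for that much. For this step the sum is 17.9 kcal/mol and the barrier at B3LYP-D3(BJ)/def2-SVP 17.5 kcal/mol: 0.4 kcal/mol apart, within the allowance; that allowance is the span's longer side: a step can lie beyond the nearer end of the span and within the allowance; taken as it is, the barrier at B3LYP/def2-SVP misses that at B3LYP-D3(BJ)/def2-SVP by 2.2 kcal/mol; this step is one of the 52 steps counted.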